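On the board we have two molecules, shown with their product in `[CH:1]#[N+:9][NH-:5].CO/[CH:3]=[CH:8]\C>>CO[C@H:3]1[NH:5][N:9]=[CH:1][C@H:8]1C`. One is a three-atom chain, a terminal carbon with one hydrogen, a central nitrogen drawn with a positive charge, and a terminal nitrogen drawn with a negative charge and one hydrogen. The other is an alkene carrying a methoxy group and a methyl group. Two bonds form, C1-C8 and N5-C3, and a five-membered ring closes. For the starting point of the alkene and the chain, at the reactant end of the path the two partners lie side by side in one complex.

The IAO charges on the labelled atoms, at B3LYP-D3(BJ)/def2-SVP, in e, each at the reactant end of the path, at the transition state and at the product end: C1 -0.19, -0.16, -0.05; N9 0.16, 0.06, -0.17; N5 -0.42, -0.44, -0.29; C8 -0.21, -0.18, -0.13; C3 0.05, 0.09, 0.17. N9 is the central nitrogen of the chain, the atom drawn with the positive charge, and it sits between the carbon end and the nitrogen end; among the labelled atoms N9 has become more negative by 0.10 e on the way to the transition state, more than any other. The larger part of the shift in charge on the labelled atoms takes place after the transition state.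

Again reactant end, transition state, product end of the path: the Wiberg orders (IAO basis, at B3LYP-D3(BJ)/def2-SVP) of the bonds that change: C1-C8 0.00, 0.30, 1.00; N5-C3 0.00, 0.13, 0.99; C1-N9 2.25, 2.04, 1.85; C8-C3 1.82, 1.56, 0.97; N9-N5 1.54, 1.47, 1.09. C1-C8 joins the carbon end of the chain to the alkene carbon that bears the methyl group, while N5-C3 joins the nitrogen end to the alkene carbon that bears the methoxy group; among the bonds that form or break the one furthest along at the transition state is C1-C8, which forms, at 30% of its change in bond order; the one least far along is N5-C3, which forms, at 13%. A synchronicity of 1 would mean that the bonds that form or break (C1-C8 and N5-C3) have all gone through the same share of their change in bond order at the transition state; it is 0.60, and the bonds that only change their order are not counted in it. N9 takes part in neither new bond, yet both bonds that hold it in the chain are on our list of changing bonds. The Wiberg orders of an atom's own changing bonds, summed at the reactant end of the path, then at the transition state, then at the product end: N9 (C1-N9 and N9-N5): 3.79, 3.51, 2.94, with a value at the transition state that is neither its lowest nor its highest by as much as 0.10.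

For the closing of the ring from the chain and the alkene, the calculation gives a barrier of 7.4 kcal/mol in electronic energy above the separated molecules at ωB97M-V/def2-TZVP//B3LYP-D3(BJ)/def2-SVP in the gas phase.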